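`[H]/N=[C:9](/N)[NH:8][CH2:2][N:4](C)C`

Four bonds are at stake here, N4-C9, N8-C9, C2-N4 and C2-N8, in the reaction `[H]/N=[C:9](/N)[NH:8][CH2:2][N:4](C)C>>[NH:8]=[CH2:2].[H]/N=[C:9](/N)[N:4](C)C`. The steps of one class all share one pattern of changing bonds between the same elements; in this step a carbon-nitrogen bond forms, two carbon-nitrogen bonds break and a carbon-nitrogen single bond becomes a double bond; the members are steps that start from one molecule, taken from a public data set and computed anew. The class takes in which changing bonds share an atom and leaves out all else in a structure; in size the members go up to 10 non-hydrogen atoms.

The one molecule that goes in is an open-chain guanidine. Its central carbon, C9, carries three nitrogens: an imine nitrogen bearing a hydrogen, an amino group, and N8. N8 bears one hydrogen of its own and bridges C9 to C2, a methylene carbon with two hydrogens. The other neighbour of C2 is N4, a nitrogen with two methyl groups and no hydrogen. Read along the chain, the atoms run C9, N8, C2, N4. In the step N4-C9 forms, N8-C9 breaks, C2-N4 breaks, and C2-N8 rises to a double bond. At the saddle point these reacting atoms form a ring of four atoms. Two molecules come out. One is methanimine, and what is new in it is the double bond between C2 and N8. The other is a dimethylguanidine, and what is new in it is the bond from C9 to N4, which puts the dimethylamino group on the central carbon.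

Geometries from B3LYP-D3(BJ)/def2-SVP; on them electronic energies in the gas phase, barriers from the minimum at the reactant end of the path. -1.9 kcal/mol: by so much this step's barrier moves from B3LYP-D3(BJ)/def2-SVP, 65.2 kcal/mol, to ωB97M-V/def2-TZVP, 63.3 kcal/mol. Of its class 162 steps are computed alike: for them that move has a median of +0.1 kcal/mol, and eight of ten lie between -2.4 kcal/mol and +4.5 kcal/mol: this step lies inside that span. A small median move, +0.1 kcal/mol: the allowance is what to mind; take the barrier at B3LYP-D3(BJ)/def2-SVP of a next step computed alike and add the median of its class; the barrier at ωB97M-V/def2-TZVP should lie within 4.4 kcal/mol of that: in the class itself that held for eight of ten or more of the steps. If nothing is added, this step's barrier at B3LYP-D3(BJ)/def2-SVP is 1.9 kcal/mol off the one at ωB97M-V/def2-TZVP; the class's median added gives a sum of 65.3 kcal/mol, 2.0 kcal/mol away: within the allowance; for this one step adding the median widens the miss. The 162 steps counted include this step.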